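Which bonds have to be made and which broken in `C[C:3](=[CH2:5])[CH:4]=[O:9].C1C[CH:6]=[CH:1]O1>>C[C:3]1=[CH:4][O:9][C@@H:6]2CCO[C@@H:1]2[CH2:5]1`? You make two, C5-C1 and O9-C6, while C5-C3, C4-O9 and C1-C6 each drop to a single bond. The step drawn here, read from left to right, is a hetero-Diels-Alder reaction of a heterodiene with an alkene. What are you looking at on the left? Here `[CH2:5]=[C:3](C)[CH:4]=[O:9]` is methacrolein. O9 is its aldehyde oxygen, double-bonded to C4, and C4 carries one hydrogen and is bonded to C3. C3 carries the methyl group and is double-bonded to C5, a methylene end. Its partner, `[CH:6]1=[CH:1]OCC1`, is a cyclic enol ether with a ring of five atoms. C1 and C6 are the double-bonded pair, each with one hydrogen; C1 carries the ring oxygen, and C6 carries a ring methylene. And on the right? The product `C[C:3]1=[CH:4][O:9][C@@H:6]2CCO[C@@H:1]2[CH2:5]1` has two rings sharing C1-C6: the ring of five atoms from the enol ether and a ring of six atoms, made up of C3, C4, O9, C6, C1 and C5. C1 now carries C5 beside the ring oxygen, and C6 carries O9 beside the ring methylene. In the ring of six atoms, C3-C4 rises to a double bond.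

By reaction energy is meant the difference between the separate, relaxed molecules of the two sides; only the level of the energy changes: the geometries are those of B3LYP-D3(BJ)/def2-SVP; all energies are electronic energies in the gas phase. At B3LYP-D3(BJ)/def2-SVP this step's reaction energy is -29.1 kcal/mol; at B3LYP-D3(BJ)/def2-TZVP it is -21.7 kcal/mol; the shift is +7.4 kcal/mol. Over 174 counted steps of this class, the shift has its median at +7.1 kcal/mol; +6.6 kcal/mol to +7.9 kcal/mol holds eight of ten; this step is among those counted and lies inside that span. For a further step in this class, the reaction energy at B3LYP-D3(BJ)/def2-TZVP is estimated as the one at B3LYP-D3(BJ)/def2-SVP plus 7.1 kcal/mol; the margin is 0.8 kcal/mol (how far the span above reaches from its median); the margin tells how well the one level can stand in for the other in this class, not how accurate either is. This step by the rule: -29.1 kcal/mol plus 7.1 kcal/mol comes to -22.0 kcal/mol; the value computed at B3LYP-D3(BJ)/def2-TZVP is -21.7 kcal/mol, 0.3 kcal/mol away, inside the margin.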